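Look at the two molecules on the board and start with what sits where. In `COC(=O)[N:9]=[N+:1]=[N-:8]` the azide chain runs N9, N1, N8. The ester group sits on N9, and N8 is the bare end of the chain. In `C/[CH:4]=[CH:7]/CO` the double bond joins C4 and C7. C4 carries a methyl group, and C7 carries a hydroxymethyl group.

What can these two partners do? The two ends of the azide can add across the double bond, and you can pair those ends with the two carbons in two ways. Path 2 is drawn here: `COC(=O)[N:9]=[N+:1]=[N-:8].C/[CH:4]=[CH:7]/CO>>COC(=O)[N:9]1[N:1]=[N:8][C@@H:4](C)[C@@H:7]1CO`. On this path N9-C7 forms, and N8-C4 forms as well. Path 1 swaps the partners: N9-C4 forms, N8-C7 forms, and the product is `COC(=O)[N:9]1[N:1]=[N:8][C@H:7](CO)[C@H:4]1C`. Two new bonds form on either path, and each product holds a five-membered ring made of N9, N1, N8, C4 and C7. In both products the old double bond between C4 and C7 drops to a single bond, and so does the one between N9 and N1.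

Which pairing would you pick from the drawing alone? The forecaster reasoned that the ester group would leave the azide poor in electrons. It reasoned that the filled orbital of the alkene would then meet the empty orbital of the azide. It expected the larger lobe of that empty orbital on N8. The forecaster reasoned that the methyl group on C4 would push the larger lobe of the filled orbital onto C7. Matching large lobe to large lobe should pair N8 with C7 and N9 with C4. The forecaster expected that path 1 would have the lower barrier. It also guessed the size of the gap between the two barriers.

One thing before any energy: unless something else is named, barriers are counted from the separated molecules and given in electronic energy, in the gas phase, at ωB97M-V/def2-TZVP//B3LYP-D3(BJ)/def2-SVP. The blind forecast that path 1 would have the lower barrier does not hold: the barrier in electronic energy above the separated molecules at ωB97M-V/def2-TZVP//B3LYP-D3(BJ)/def2-SVP in the gas phase on path 2, 16.9 kcal/mol, is lower than that on path 1, 20.0 kcal/mol. As to the size of the gap, the blind forecast of 1.5 kcal/mol for the gap by which path 1 would lie below the other, both barriers taken in electronic energy above the separated molecules at ωB97M-V/def2-TZVP//B3LYP-D3(BJ)/def2-SVP in the gas phase, came out 4.6 kcal/mol too large.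

Now state the result plainly. Path 2 is favoured over path 1, of the paths computed. In numbers, the barrier in electronic energy above the separated molecules at ωB97M-V/def2-TZVP//B3LYP-D3(BJ)/def2-SVP in the gas phase of path 1 lies 3.1 kcal/mol above that of path 2.

What do the two transition states look like? For the charges and bonds you need one convention: the bond orders are of Wiberg's kind, in the IAO basis and the charges are IAO charges, at B3LYP-D3(BJ)/def2-SVP. The transition state is early in both paths. Take the new bonds of one pairing: N9-C7 stands at 25% of its change in bond order at the transition state of path 2, and N8-C4 stands at 36% of its change in bond order. Now the rival pairing: N9-C4 stands at 28% of its change in bond order at the transition state of path 1, and N8-C7 stands at 34% of its change in bond order.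

Where do the two structures differ in charge? At the nitrogen bearing the ester group, the charge on N9 at the transition state of path 2, -0.25 e, is more negative than that at the transition state of path 1, -0.22 e. At the bare end of the chain, the charge on N8 at the transition state of path 2, -0.11 e, is more positive than that at the transition state of path 1, -0.15 e. On the alkene side you find C7 with a charge of -0.08 e at the transition state of path 2 and C4 with a charge of -0.13 e. The same two carbons on the rival path show C7 with a charge of -0.16 e at the transition state of path 1 and C4 with a charge of -0.05 e.

And what about the two products? The reaction energy in electronic energy between the separate, relaxed molecules of the two sides at ωB97M-V/def2-TZVP//B3LYP-D3(BJ)/def2-SVP in the gas phase on path 2, -36.6 kcal/mol, is lower than that on path 1, -34.7 kcal/mol.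

Here is one last comparison of the two barriers, taken at the geometry's own level: the barrier in electronic energy above the separated molecules at B3LYP-D3(BJ)/def2-SVP in the gas phase on path 2, 8.6 kcal/mol, is lower than that on path 1, 11.9 kcal/mol.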